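`[CH:2]#[N+:3][NH-:6].CC(=O)N[C:5](C)=[CH2:7]>>CC(=O)N[C@:5]1(C)[CH:2]=[N:3][NH:6][CH2:7]1`

`[CH:2]#[N+:3][NH-:6].CC[C:5](C)=[CH2:7]>>CC[C@:5]1(C)[CH:2]=[N:3][NH:6][CH2:7]1`

One class holds both reactions shown: taken from left to right as drawn, either one is a 1,3-dipolar cycloaddition of a nitrile imine to an alkene.

One group separates the two structures: the substituent on C5 of the alkene, an acetamido group in the acetamido member and an ethyl group in the ethyl member. On the left-hand side of each reaction stand two molecules. One is the nitrile imine, a chain of C2, N3 and N6 in which C2 is triply bonded to N3, N3 bears a formal positive charge and N6 a formal negative charge. The other is an alkene with the double bond C5-C7, in which C7 is a methylene end and C5 carries a methyl group beside the varied group. On the right-hand side of each reaction stands one neutral molecule with a five-membered ring of C2, N3, N6, C7 and C5. In both members, C2-C5 and N6-C7 form as new bonds. C5-C7 drops to a single bond, and C2-N3 drops to a double bond. The formal charges on N3 and N6 are gone. The varied group sits directly on C5, an atom whose bonds change: on an alkene carbon on the left-hand side, on a ring carbon joined to C2 and C7 on the right-hand side. The acetamido group is attached through its nitrogen, the ethyl group through its methylene carbon.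

Which member has the lower, that is the more negative, reaction energy is said only for differences above 1.0 kcal/mol; the structures of reactants and products were optimised once, at B3LYP-D3(BJ)/def2-SVP, and both levels use them; right-hand side less left-hand side, taken between the separate, relaxed molecules of the two sides: that is either member's reaction energy; the four reaction energies are electronic energies, computed for the gas phase. The acetamido member has a reaction energy of -58.2 kcal/mol at B3LYP-D3(BJ)/def2-SVP, the ethyl member one of -60.4 kcal/mol; the two differ by 2.2 kcal/mol, with the ethyl member the lower. At ωB97M-V/def2-TZVP the reaction energy of the acetamido member is -64.9 kcal/mol and that of the ethyl member -65.6 kcal/mol; with a difference of 0.7 kcal/mol no lower member is named. Run the ethyl member's reaction forwards and the acetamido member's backwards, on paper: the energy of that exchange is the ethyl member's reaction energy less the acetamido member's. From B3LYP-D3(BJ)/def2-SVP to ωB97M-V/def2-TZVP, -6.7 kcal/mol is the shift of the acetamido member's reaction energy and -5.2 kcal/mol that of the ethyl member's: the difference goes from -2.2 kcal/mol to -0.7 kcal/mol, a change of 1.5 kcal/mol. For 178 counted pairs from 213 reactions of the class, a pair's difference changes by a median of 0.6 kcal/mol, against 5.2 kcal/mol for a reaction energy alone, both as sizes; in eight pairs out of ten the change is 1.0 kcal/mol or less; for the 123 pairs that can be ranked at B3LYP-D3(BJ)/def2-SVP, the ranking at ωB97M-V/def2-TZVP is the same in 103, reversed in 3 and too close to call in 17; the pairs counted for the class include this pair. If a further pair from the class is to be judged, take the difference at ωB97M-V/def2-TZVP to be its value at B3LYP-D3(BJ)/def2-SVP: within 1.0 kcal/mol of that value eight times out of ten; the lower member stays the lower in 103 of 123 pairs that can be ranked; for a single reaction energy the median shift is 5.2 kcal/mol: at least twice a difference's 0.6 kcal/mol; the accuracy of either level is not what these counts test. In this pair the difference changes by 1.5 kcal/mol, outside the rule's 1.0 kcal/mol; the ethyl member lies lower at B3LYP-D3(BJ)/def2-SVP, while at ωB97M-V/def2-TZVP no lower member can be named.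

How often such an estimate holds was counted on some computed cases of the class; for further cases it may hold less often.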